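Which bonds change when this aryl radical meets its allyl group, and how high is the barrier?

Take the drawing, `c1ccncc1-c1[c:9]c(c(Cl)cc1)N(C[CH:2]=[CH2:1])C(=O)/C=C\OCC>>C1N(c2[c:9](c(ccc2Cl)-c2cnccc2)[C@H:2]1[CH2:1])C(/C=C\OCC)=O`, and look at what sits on and beside the reacting atoms. C9 is the ring carbon with the open valence, and it carries no hydrogen. One of its neighbours in the ring bears the pyridine ring; the other bears the nitrogen. Next to that nitrogen-bearing carbon, on its other side, a ring carbon holds the chlorine. The nitrogen carries two further groups: an acyl group with an ethoxy group on its carbon-carbon double bond, and the allyl group. A methylene links the nitrogen to C2, and C2 holds one hydrogen and the double bond to the terminal carbon C1.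

Between the two drawings, C2-C9 forms. C1-C2 becomes single, and C1 becomes a methylene on C2 that carries the open valence. The drawing shows a five-membered ring closure by an aryl radical onto an allyl group.

Now the questions. How long is the new bond at the saddle point? How does C1-C2 look there? The optimised structure shows C2-C9 of length 2.31 Å at the saddle, beside C1-C2 of length 1.35 Å at the saddle point. For comparison, the computation finds C1-C2 at 1.33 Å at the start of the path and C1-C2 measuring 1.48 Å in the path's last minimum. The new ring bond appears with C2-C9 of length 1.53 Å at the path's product end.

How large is the barrier? For the energies, counting starts at the starting minimum, in gas-phase electronic energy. The source of both geometries and energies is OrbMol v2, a neural network potential. This ring closure has a barrier of 1.9 kcal/mol. The barrier is that of one starting conformer.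

And what separates reactant from product in energy? The step comes with a reaction energy of -33.1 kcal/mol, from one end of the path to the other. The potential imitates ωB97M-V in def2-TZVPD.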